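`[CH2:8]=[CH:1][CH:4]=[CH2:9].CC(C)[CH:2]=[O:7]>>CC(C)[C@H:2]1[CH2:8][CH:1]=[CH:4][CH2:9][O:7]1`

`N#C/[CH:9]=[CH:4]/[CH:1]=[CH2:8].CC(C)[CH:2]=[O:7]>>CC(C)[C@H:2]1[CH2:8][CH:1]=[CH:4][C@@H:9](C#N)[O:7]1`

Each of the two reactions drawn here, read from left to right, is a hetero-Diels-Alder reaction of a diene with a heterodienophile.

What stays the same in both reactions is the aldehyde, isobutyraldehyde: an isopropyl group on the carbonyl carbon C2, with O7 as the carbonyl oxygen. The same four-carbon chain, C8, C1, C4 and C9, serves as the diene each time. In the hydrogen member it is plain butadiene, and C9 is a methylene end. In the cyano member, a cyano group replaces one hydrogen on C9. That is the one change between the two. It sits directly on a reacting atom.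

In both members two new bonds form: C8-C2 joins the unsubstituted methylene end of the diene to the carbonyl carbon, and C9-O7 joins the other end of the diene to the carbonyl oxygen. C2-O7 drops to a single bond. In the chain, C8-C1 and C4-C9 each drop to a single bond, and C1-C4 rises to a double bond.

Each product is a six-membered ring of five carbons and one oxygen, a dihydropyran, with the isopropyl group on C2. The cyano member's product also carries the cyano group on C9, the ring carbon on the other side of O7.

The two barriers have one kind of zero: the separated molecules; the geometries come from B3LYP-D3(BJ)/def2-SVP for both levels; a gap is called only where it is larger than 1.0 kcal/mol; electronic energy and the gas phase hold for every barrier here.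

The hydrogen member's barrier stands at 26.2 kcal/mol and the cyano member's at 29.0 kcal/mol at M06-2X/def2-TZVP; between the two lies a gap of 2.8 kcal/mol, the hydrogen member being the lower.

For the hydrogen member the barrier at ωB97M-V/def2-TZVP is 26.6 kcal/mol, for the cyano member it is 28.7 kcal/mol: the two lie 2.1 kcal/mol apart, and the hydrogen member has the lower barrier.

With the change of level the hydrogen member's barrier moves by +0.4 kcal/mol and the cyano member's by -0.3 kcal/mol; the cyano member's barrier less the hydrogen member's makes a gap of +2.8 kcal/mol before the change and of +2.1 kcal/mol after, a move of 0.7 kcal/mol.

For the 527 pairs counted in this class, which 530 reactions make up, a barrier's move has a median size of 0.5 kcal/mol, a gap's move one of 0.2 kcal/mol, and eight of ten gaps move by no more than 0.4 kcal/mol; counted over the 379 pairs whose gap is called at M06-2X/def2-TZVP: the same order at ωB97M-V/def2-TZVP in 361, the other order in none, too close to call in 18; this pair is one of those counted.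

For a further pair of this class, the gap at M06-2X/def2-TZVP stands for the gap at ωB97M-V/def2-TZVP, give or take 0.4 kcal/mol in eight cases of ten; a barrier by itself moves by 0.5 kcal/mol in the median, at least twice as far as a gap (0.2 kcal/mol); these numbers leave aside how near either level comes to the truth.

Here the gap moves by 0.7 kcal/mol and so lies beyond the 0.4 kcal/mol that eight of ten keep; the order of the two holds, with the hydrogen member the lower at M06-2X/def2-TZVP as at ωB97M-V/def2-TZVP.

How often such an estimate holds was counted on some computed cases of the class; for further cases it may hold less often.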